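On seeing `C1[C@H](N(C(c2ccc(n[c:3]2[Cl:9])C)=O)N=C1c1ccc(cc1)OC)c1ccc(Cl)cc1.c1cc(cc[c:6]1[O-:7])F>>c1c([c:3]([O:7][c:6]2ccc(cc2)F)nc(C)c1)C(=O)N1N=C(c2ccc(cc2)OC)C[C@H]1c1ccc(cc1)Cl.[Cl-:9]`, the forecaster thought of C3 as the carbon to watch.

The drawing shows an attack by an anion at a halogen-bearing aromatic carbon.

The substrate carries Cl9 on C3, and the 4-fluorophenoxide carries the charged oxygen O7 on C6. In the products O7 sits on C3 and chloride stands alone. C3-O7 forms and C3-Cl9 breaks.

How open to attack should C3 be? The forecaster reasoned that the ring nitrogen beside C3 could take up negative charge. It reasoned that the neighbouring carbonyl could help as well. That help would be smaller if the carbonyl were twisted out of the ring plane.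

How high should the barrier be? The forecaster judged the phenoxide a fairly stabilised nucleophile. It assumed that the attraction binding the two partners would be partly given up to reach the attack geometry. It thought that charge spread more widely at the saddle point would help.

What should the transition state look like? The forecaster reasoned that addition would be the demanding part because the phenoxide would be a modest nucleophile. It expected C3-O7 to be substantially formed at the transition state, short of the final bond. It expected C3-Cl9 to be stretched moderately, with chloride departure accompanying the addition.

Now the calculation. A neural network potential named OrbMol v2 yielded energies and coordinates. Counting starts at the partners' complex, in gas-phase electronic energy.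

How high is the saddle point, then? This step has a barrier of 10.8 kcal/mol. The blind forecast of 16.0 kcal/mol for the barrier was 5.2 kcal/mol too high. Across the whole step the calculation reports a reaction energy that comes to -36.1 kcal/mol between the path's two minima, the products lying together as one complex. Just one starting arrangement and conformer of the partners was followed.

Next comes the saddle point itself. The charges and the Wiberg bond orders were taken from GFN2-xTB. At this one geometry the bonds stand as follows: C3-O7 with a bond order of 0.50 at the transition state, C3-Cl9 with a bond order of 0.87 and C6-O7 with a bond order of 1.21. As for the two partners, the 4-fluorophenoxide has given up electron density at the transition state, and the substrate has taken up electron density at the transition state.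

How long is the forming bond? The product has C3-O7 of length 1.36 Å at the path's product end, and the saddle point has C3-O7 at 1.80 Å at the saddle point. The guess of 1.85 Å for C3-O7 proved 0.05 Å too long.

And the bond to chlorine? The reactant has C3-Cl9 at 1.73 Å at the reactant end, and the saddle point has a C3-Cl9 length of 1.81 Å in the transition structure. The guess of 2.05 Å for C3-Cl9 ended up 0.24 Å too long. The potential aims to copy ωB97M-V with def2-TZVPD. To match DFT on similar steps, the energy of the saddle point was lowered by three tenths of a kcal/mol.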